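The forecaster thought of a double loss on seeing `C[Si](C)(C)[C:9]1=[CH:3][C@H:1](C)[C:4](=[O:2])[CH2:8]1>>C[Si](C)(C)[C:9](/[CH:3]=[CH:1]/C)=[CH2:8].[C-:4]#[O+:2]`: both ring bonds to C4 would have to break in one event.

The step drawn here, read from left to right, is a cheletropic loss of carbon monoxide from a cyclic ketone to a diene.

Let us read the drawing slowly before we go on, and keep it on the board while we talk. The reactant is a five-membered cyclic ketone. The ring runs through C1, C3, C9, C8 and C4. C4 carries the carbonyl oxygen O2, C1 carries a methyl group, C9 carries the trimethylsilyl group, and C8 is a methylene. C3 and C9 share the ring double bond. Across the arrow, C1-C4 and C8-C4 break, and C4 leaves with O2 as carbon monoxide. C1-C3 rises to a double bond, C9-C8 rises to a double bond, C4-O2 rises to a triple bond, and C3-C9 drops to a single bond. The organic product is a diene whose four carbons run C8, C9, C3, C1, with the silyl group still on C9.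

What would all this cost? The forecaster reasoned that two strong carbon-carbon sigma bonds would be breaking at once. It thought the only repayment would come from the stable carbon monoxide and the conjugation of the diene. The forecaster expected a barrier above ordinary pericyclic values. It expected the trimethylsilyl group and the methyl group to stabilise the diene termini slightly and to trim that barrier a little. The forecaster reasoned its way from there to a single figure.

Then the forecaster argued that the two breaking bonds would be unequally advanced. It reasoned that C1 would end up as an alkene carbon bearing a methyl group and should better tolerate partial radical or allylic character. It expected C1-C4 to be the more stretched bond at the transition state, with the bond to the unsubstituted methylene C8 trailing. It expected a definite length for each.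

The forecaster judged that both bonds would be strongly stretched at the transition state. It also expected the carbon-oxygen bond to be close already to that of carbon monoxide. It concluded that the transition state would resemble the products and would be late.

Now the calculation. Energies are given in free energy (harmonic, 1 atm) at ωB97M-V/def2-TZVP//B3LYP-D3(BJ)/def2-SVP in the gas phase, unless something else is named, and a barrier is counted from the reactant at its lowest located minimum. The path runs in one stage, through a saddle point with a single imaginary frequency of 482i cm-1.

We begin with the overall balance, which comes to an 11.1 kcal/mol reaction energy in free energy (harmonic, 1 atm) between the separate, relaxed molecules of the two sides at ωB97M-V/def2-TZVP//B3LYP-D3(BJ)/def2-SVP in the gas phase.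

What does a surrounding medium do? Going from the gas phase to a conductor-like polarizable continuum model of toluene at B3LYP-D3(BJ)/def2-SVP, in electronic energy, raises the barrier, counted from the reactant at its lowest located minimum, by 1.1 kcal/mol. In the companion model, going from the gas phase to the SMD (solvation model based on density) continuum model of toluene at B3LYP-D3(BJ)/def2-SVP, in electronic energy, raises the barrier, counted from the reactant at its lowest located minimum, by 2.6 kcal/mol. Going from the gas phase to a conductor-like polarizable continuum model of acetonitrile at B3LYP-D3(BJ)/def2-SVP, in electronic energy, raises the barrier, counted from the reactant at its lowest located minimum, by 2.0 kcal/mol. In its companion model, going from the gas phase to the SMD (solvation model based on density) continuum model of acetonitrile at B3LYP-D3(BJ)/def2-SVP, in electronic energy, raises the barrier, counted from the reactant at its lowest located minimum, by 3.3 kcal/mol.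

Now the height itself. Keeping the structures of the saddle point and of the minima on both sides as B3LYP-D3(BJ)/def2-SVP gave them, the barrier in free energy (harmonic, 1 atm) above the reactant at its lowest located minimum in the gas phase is 48.4 kcal/mol at B3LYP-D3(BJ)/def2-SVP, 46.8 kcal/mol at B3LYP-D3(BJ)/6-31G(d), 54.0 kcal/mol at ωB97X-D/6-311+G(d,p), 53.5 kcal/mol at ωB97X-D/def2-TZVP and 51.5 kcal/mol at ωB97M-V/def2-TZVP. The blind forecast of 44.0 kcal/mol for the barrier in free energy (harmonic, 1 atm) above the reactant at its lowest located minimum at ωB97M-V/def2-TZVP//B3LYP-D3(BJ)/def2-SVP in the gas phase came out 7.5 kcal/mol too low.

We turn to the two breaking bonds and write down where they start, with C1-C4 at 1.54 Å at the reactant end of the path and C8-C4 at 1.53 Å. Next comes C1-C4 at 2.18 Å at the transition state. The forecast of 2.30 Å for C1-C4 came out 0.12 Å too long, which counts as a hit. Its partner comes in with C8-C4 at 2.08 Å. The forecast of 2.15 Å for C8-C4 came out 0.07 Å too long, which counts as a hit. Side by side, C1-C4 at the transition state, 2.18 Å, is longer than C8-C4, 2.08 Å. We look at the motion across the top as well: C1-C4 makes up 38% of the stretching of the two breaking bonds in the imaginary mode, and C8-C4 makes up 62% of the stretching of the two breaking bonds in the imaginary mode.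

The charges are IAO charges and the bond orders are of Wiberg's kind, in the IAO basis, at B3LYP-D3(BJ)/def2-SVP. For the breaking pair we write a bond order of 0.37 for C1-C4 at the transition state and a bond order of 0.43 for C8-C4. Along the carbon chain of the diene we write a bond order of 1.41 for C1-C3, a bond order of 1.39 for C9-C8 and a bond order of 1.40 for C3-C9. The departing carbonyl has a bond order of 2.24 for C4-O2.

The charges go on the board in pairs. We set a charge of 0.39 e on C4 at the reactant end of the path beside a charge of 0.20 e on C4 at the transition state. At one ring neighbour we set a charge of -0.15 e on C1 at the reactant end of the path beside a charge of -0.10 e on C1 at the transition state. At the other we set a charge of -0.30 e on C8 at the reactant end of the path beside a charge of -0.26 e on C8 at the transition state.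

How far have the bonds come? C1-C4 has made 61% of its change in bond order, and C8-C4 has made 56% of its change in bond order. The two breaking bonds have made 59% of their change in bond order on average.

That leaves the look of the whole structure. The blind forecast that the transition state would be late does not hold: the saddle point is central.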